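Let us start with what stands on the board. The reactant `C[CH:9]1OC(=O)[C:3](N)=[CH:8][C:2]1=[O:1]` is a six-membered ring. C9 carries a methyl group and sits between the ring oxygen and the ketone carbon C2, whose oxygen is O1. From C2 the ring goes on to C8, which is doubly bonded to C3. C3 bears the amino group and is joined to the ester carbonyl carbon, and that carbon leads back to the ring oxygen.

The product `C[CH:9]1OC(=O)[C:3]1(N)[CH:8]=[C:2]=[O:1]` has a four-membered ring made of C9, the ring oxygen, the ester carbonyl carbon and C3. For that to happen C9-C3 forms and C9-C2 breaks. In the drawing C3-C8 drops to a single bond and C2-C8 rises to a double bond, so C8, C2 and O1 end as a ketene side chain on C3. The reacting atoms C9, C2, C8 and C3 form a ring of four atoms at the transition state.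

What would one expect from the drawings alone? The forecaster reasoned that the product side costs energy in every respect: a small ring, lost conjugation among amino group, double bond and ketone, and a ketene. It therefore expected a transition state that comes late and looks like the product. The forecaster argued that the amino group pushes electron density toward C8 and O1, so that C2 could relax toward a ketene while C9-C2 stretches. It expected the cleavage of C9-C2 to run ahead and the closure of C9-C3 to come afterwards. The forecaster thought that such a shift of carbon lacks a good orbital arrangement, so that the path would pass one saddle point but run in two stages. It guessed a barrier on these grounds as well.

Now we walk along the path, and two conventions come in here: energies are given in electronic energy at B3LYP-D3(BJ)/def2-SVP in the gas phase, unless something else is named, and a barrier is counted from the minimum at the reactant end of the path, and bond orders are Wiberg bond orders in the IAO basis and charges are IAO charges.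

We look at C9 and its two partners near the start of the stretch: at 2% of the stretch of the path in which the bonds change the electronic energy at B3LYP-D3(BJ)/def2-SVP in the gas phase is 29.9 kcal/mol above the minimum at the reactant end of the path, with C9-C3 at 2.48 Å (bond order 0.01), C9-C2 at 1.72 Å (0.83).

Next, how high is the top? For the saddle point we get a barrier in electronic energy above the minimum at the reactant end of the path at B3LYP-D3(BJ)/def2-SVP in the gas phase that comes to 73.6 kcal/mol. The second level, on the same geometry, yields a barrier in electronic energy above the minimum at the reactant end of the path at ωB97M-V/def2-TZVP//B3LYP-D3(BJ)/def2-SVP in the gas phase that comes to 75.6 kcal/mol. On the height, the blind forecast of 48.0 kcal/mol for the barrier in electronic energy above the minimum at the reactant end of the path at B3LYP-D3(BJ)/def2-SVP in the gas phase was 25.6 kcal/mol too low.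

Where on the path does that top sit? The transition state lies at 47% of the stretch of the path in which the bonds change. As to its character, the blind forecast that the transition state would be late holds: judged by how far the bond changes have come, the transition state is late.

Beyond the top we look again at the same two distances from C9, now on the product side: at 76% of the stretch of the path in which the bonds change the electronic energy at B3LYP-D3(BJ)/def2-SVP in the gas phase is 66.3 kcal/mol above the minimum at the reactant end of the path, with C9-C3 at 1.98 Å (bond order 0.66), C9-C2 at 2.76 Å (0.02).

What about the form of the path as a whole? The blind forecast that the path would run in two stages does not hold: the path has a single stage.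

That leaves the sequence of the two bonds at C9: the forecast that C9-C2 would change before C9-C3 along the path has the numbers leaning its way: the bond orders above put C9-C2 ahead, though it does not lead by enough on every measure for a firm call.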